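Two bonds have to be made in `F/[CH:8]=[CH:1]/[CH:4]=[CH2:2].CC[C:9](C=O)=[CH2:6]>>CC[C@:9]1(C=O)[CH2:2][CH:4]=[CH:1][C@@H:8](F)[CH2:6]1`: C2-C9 and C8-C6. I take them as the two bonds that form. C4-C1 rises to a double bond. C2-C4 drops to a single bond, C1-C8 drops to a single bond, and C9-C6 drops to a single bond. The fluorine stays on C8. The formyl and ethyl groups stay on C9. The product ring has six carbons: C2, C4, C1, C8, C6 and C9.

The step drawn here, read from left to right, is a Diels-Alder reaction.

Now the structures behind the energies. The saddle point and the minima on both sides were optimised at B3LYP-D3(BJ)/def2-SVP. At the saddle point the reacting atoms form a ring of six atoms, in an endo shape, with the formyl group s-cis to the reacting C9-C6 double bond. Two questions are open. How high is the barrier? And how far does its number differ from level to level on those optimised structures?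

The setting, unless another is named: electronic energy, B3LYP-D3(BJ)/def2-SVP, the gas phase, with a barrier measured from the separated molecules.

I start where the structures were found. The calculation gives a barrier that comes to 12.5 kcal/mol in electronic energy above the separated molecules at B3LYP-D3(BJ)/def2-SVP in the gas phase. For the step as a whole I note a reaction energy of -41.5 kcal/mol in electronic energy between the separate, relaxed molecules of the two sides at B3LYP-D3(BJ)/def2-SVP in the gas phase.

Every other level is a single point on those structures. I keep the functional and change the basis set, with B3LYP-D3(BJ)/def2-TZVP. Here I write down a barrier that comes to 16.5 kcal/mol in electronic energy above the separated molecules at B3LYP-D3(BJ)/def2-TZVP//B3LYP-D3(BJ)/def2-SVP in the gas phase. The step as a whole comes with a reaction energy of -33.8 kcal/mol in electronic energy between the separate, relaxed molecules of the two sides at B3LYP-D3(BJ)/def2-TZVP//B3LYP-D3(BJ)/def2-SVP in the gas phase. I commit that shift to the page: going from B3LYP-D3(BJ)/def2-SVP to B3LYP-D3(BJ)/def2-TZVP//B3LYP-D3(BJ)/def2-SVP, in electronic energy in the gas phase, raises the barrier, counted from the separated molecules, by 4.0 kcal/mol.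

Then B3LYP/6-31G(d). I get a barrier that comes to 21.8 kcal/mol in electronic energy above the separated molecules at B3LYP/6-31G(d)//B3LYP-D3(BJ)/def2-SVP in the gas phase. Beside it stands a reaction energy of -32.3 kcal/mol in electronic energy between the separate, relaxed molecules of the two sides at B3LYP/6-31G(d)//B3LYP-D3(BJ)/def2-SVP in the gas phase. Going from B3LYP-D3(BJ)/def2-SVP to B3LYP/6-31G(d)//B3LYP-D3(BJ)/def2-SVP, in electronic energy in the gas phase, raises the barrier, counted from the separated molecules, by 9.3 kcal/mol.

On to another functional, M06-2X/6-311+G(d,p). The saddle point now carries a barrier that comes to 16.7 kcal/mol in electronic energy above the separated molecules at M06-2X/6-311+G(d,p)//B3LYP-D3(BJ)/def2-SVP in the gas phase. The two sides are set apart by a reaction energy of -44.1 kcal/mol in electronic energy between the separate, relaxed molecules of the two sides at M06-2X/6-311+G(d,p)//B3LYP-D3(BJ)/def2-SVP in the gas phase. Going from B3LYP-D3(BJ)/def2-SVP to M06-2X/6-311+G(d,p)//B3LYP-D3(BJ)/def2-SVP, in electronic energy in the gas phase, raises the barrier, counted from the separated molecules, by 4.2 kcal/mol.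

One level remains, ωB97X-D/6-311+G(d,p). I record a barrier that comes to 18.5 kcal/mol in electronic energy above the separated molecules at ωB97X-D/6-311+G(d,p)//B3LYP-D3(BJ)/def2-SVP in the gas phase. With it comes a reaction energy of -44.6 kcal/mol in electronic energy between the separate, relaxed molecules of the two sides at ωB97X-D/6-311+G(d,p)//B3LYP-D3(BJ)/def2-SVP in the gas phase. Going from B3LYP-D3(BJ)/def2-SVP to ωB97X-D/6-311+G(d,p)//B3LYP-D3(BJ)/def2-SVP, in electronic energy in the gas phase, raises the barrier, counted from the separated molecules, by 6.0 kcal/mol.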